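Which bonds have to be made and broken in `COc1ccc([C:8](=[CH2:1])[CH2:2][O:4][C:7](C)=[S:6])cc1>>COc1ccc([C:8]([CH2:1][S:6][C:7](C)=[O:4])=[CH2:2])cc1`, and what does each molecule look like?

S6-C1 has to be made and O4-C2 has to be broken. As drawn, from left to right, this step is a [3,3] rearrangement of an O-allylic thiono compound to the S-allylic thiolo compound, drawn as one step.

Start on the left. The reactant is built around C8, an alkene carbon with three partners: a benzene ring that has a methoxy group para to C8, the methylene end C1, joined to C8 by the double bond, and a second methylene, C2, joined to C8 by a single bond. C2 bears O4, the single-bonded oxygen of the thiono group. O4 is attached to C7, and C7 holds a methyl group and a double bond to S6. The sulfur is terminal in this molecule, with C7 as its one partner, and C1 has no bond to sulfur or oxygen.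

Now the right-hand side. The product is also an alkene with the methoxy-bearing ring on C8, but the two methylene carbons have exchanged roles: C2 is the terminal alkene carbon, and C1 is the saturated carbon that carries S6. S6 links C1 to C7, and C7 holds its methyl group and a double bond to O4. The oxygen is now the terminal atom, with C7 as its one partner.

The drawing also changes bond types at two centres. At C7, C7-O4 rises to a double bond and S6-C7 drops to a single bond. At C8, C2-C8 rises to a double bond and C8-C1 drops to a single bond.

The geometries come from B3LYP-D3(BJ)/def2-SVP and stay the same at both levels; reaction energies are differences between the reactant and the product, each at its lowest located minimum; the comparison is of electronic energies in the gas phase. At B3LYP-D3(BJ)/def2-SVP this step's reaction energy is -13.1 kcal/mol; at B3LYP-D3(BJ)/def2-TZVP it is -15.3 kcal/mol: a shift of -2.2 kcal/mol. In this class, with 367 steps counted, the median shift is -2.3 kcal/mol, with eight of ten between -2.7 kcal/mol and -1.8 kcal/mol; this step, one of those counted, lies inside that span. As to a further step of the class, take 2.3 kcal/mol off the value at B3LYP-D3(BJ)/def2-SVP, and the result estimates that step's reaction energy at B3LYP-D3(BJ)/def2-TZVP, usually to within 0.5 kcal/mol, as far as that span reaches from the median; that margin is on the change of level alone. This step by the rule: -13.1 kcal/mol less 2.3 kcal/mol comes to -15.4 kcal/mol; the value computed at B3LYP-D3(BJ)/def2-TZVP is -15.3 kcal/mol; the two values lie 0.1 kcal/mol apart, inside the margin; taken over unchanged, the value at B3LYP-D3(BJ)/def2-SVP would lie 2.2 kcal/mol from the one at B3LYP-D3(BJ)/def2-TZVP.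

How often such an estimate holds was counted on some computed cases of the class; for further cases it may hold less often.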